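How far apart do two kinds of calculation place the barrier of the step `C[N:6](N)[CH2:1][CH:2](N)[C:5]#N>>N[CH:2]=[CH2:1].C[N:6](N)[C:5]#N`, and what allowance does that give for a next step of its class? The reactant `C[N:6](N)[CH2:1][CH:2](N)[C:5]#N` carries an amino group and a cyano group, attached through its carbon C5, on C2; the neighbouring methylene carbon C1 is bonded to N6, which also bears a methyl group and an amino group. A carbon-nitrogen bond forms, a carbon-carbon bond breaks, a carbon-nitrogen bond breaks and a carbon-carbon single bond becomes a double bond: this pattern the step shares with the other members of its class, steps that start from one molecule, all from two public data sets, all recomputed alike. The class takes in which changing bonds share an atom and leaves out all else in a structure; in size the members go up to 10 non-hydrogen atoms. The reactant is an open chain, with a nitrile at one end and a hydrazine at the other. One molecule gives two in this step. The new N6-C5 bond forms and C2-C5 breaks, which passes the cyano group from C2 to N6. C1-N6 breaks as well, and this parts the chain into two fragments. At the saddle point the reacting atoms N6, C1, C2 and C5 form a ring of four atoms. C2-C1 rises to a double bond, giving aminoethene, `[CH2:1]=[CH:2]N`, in which C2 bears the amino group and one hydrogen and C1 is a methylene end. The other product is `C[N:6](N)[C:5]#N`, in which N6 now bears the cyano group beside its methyl and amino groups. Gas phase, electronic energies, barriers from the minimum at the reactant end of the path; the geometries come from B3LYP-D3(BJ)/def2-SVP. At B3LYP-D3(BJ)/def2-SVP this step's barrier is 71.3 kcal/mol, at ωB97M-V/def2-TZVP 79.6 kcal/mol: a move by +8.3 kcal/mol. Among the 419 steps of its class computed alike the median move is +3.8 kcal/mol; between +0.7 kcal/mol and +7.7 kcal/mol lie eight of ten: this step lies over the upper end of that span. The class's median move, +3.8 kcal/mol, is smaller than the allowance, so it is the allowance that counts; for a next step of this class computed alike, add the class's median to its barrier at B3LYP-D3(BJ)/def2-SVP and allow 3.9 kcal/mol either way for the barrier at ωB97M-V/def2-TZVP: the sum lay that near in eight of ten or more of the steps counted. Left as it stands, this step's 71.3 kcal/mol at B3LYP-D3(BJ)/def2-SVP lies 8.3 kcal/mol from its barrier at ωB97M-V/def2-TZVP; adding the median gives 75.1 kcal/mol and leaves 4.5 kcal/mol: outside the allowance. This step is itself among the 419 steps counted.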